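What happens when this phenyl-bearing triene closes, and what can its barrier tell me about a further reaction of the same class?

The groups at the reacting atoms can be read straight off the reaction as drawn: `c1ccc([C:5](/[CH:2]=[CH:1]\[CH:7]=[CH2:4])=[CH2:3])cc1>>c1ccc([C:5]2=[CH:2][CH:1]=[CH:7][CH2:4][CH2:3]2)cc1`.

As drawn, from left to right, this step is a 6 pi electrocyclic ring closure.

Let us walk along the reactant from one end of its chain to the other. C3 is a terminal methylene, doubly bonded to C5. C5 carries the phenyl ring, and no other carbon of the chain carries anything beyond hydrogen. C5 is singly bonded to C2, and C2 is doubly bonded to C1; each of these two bears one hydrogen. That double bond is drawn cis, with C5 and C7 on one side of it. C1 is singly bonded to C7, which bears one hydrogen and is doubly bonded to C4, the other terminal methylene. The chain therefore holds six carbons and three double bonds in alternation with two single bonds.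

The two ends of the chain, C3 and C4, are the atoms that must meet. Each carries two hydrogens and nothing else. The phenyl ring stands on C5, the neighbour of C3, while C7, the neighbour of C4, carries one hydrogen.

Now the bonds. C4-C3 forms, and it is the one new sigma bond of the step. C4-C7 drops to a single bond, and so do C1-C2 and C5-C3. C7-C1 rises to a double bond, as does C2-C5.

The product, `[CH:1]1=[CH:7][CH2:4][CH2:3][C:5](c2ccccc2)=[CH:2]1`, has a new six-membered ring in which C3 and C4 are methylene groups bonded to each other, and the phenyl ring stays on C5, now a ring carbon.

In this class one molecule passes through the saddle point; level, geometries and harmonic frequencies: B3LYP-D3(BJ)/def2-SVP; an ideal gas, 298.15 K, 1 atm; barriers count from the reactant at its lowest located minimum.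

A Gibbs free energy of activation adds to the electronic barrier the changes in zero-point energy, thermal enthalpy and, times minus the temperature, entropy.

A correction of +0.9 kcal/mol leads from 24.1 kcal/mol in electronic energy to 25.0 kcal/mol in free energy.

One molecule keeps its translation and nearly all its rotation: the entropy term alone comes to +1.6 kcal/mol.

173 reactions counted for the class: a median correction of +0.8 kcal/mol, four in five between 0.0 kcal/mol and +1.3 kcal/mol; here it lies inside that range.

What to try on a further reaction of the class: add 0.8 kcal/mol, allow a margin of 0.8 kcal/mol; at least four cases in five stayed inside that.

For this reaction the sum is 24.9 kcal/mol, the computed barrier 25.0 kcal/mol: a gap of 0.1 kcal/mol, inside the margin.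

How often such an estimate holds was counted on some computed cases of the class; for further cases it may hold less often.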